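How high is the barrier of the step `[C:6]1(C(=O)ON(C)[C@@H]1c1c2ccccc2ccc1)=[CH2:4].C[N:3]([CH2:5])C>>[C@@H]1(c2c3c(cccc3)ccc2)[C:6]([CH2:4][CH2:5][N:3](C)C)C(=O)ON1C`, and how long is C4-C5 in the transition structure?

The forecaster thought that a nucleophilic carbon radical was meeting an electron-poor alkene. The step is an attack of a carbon radical on the unsubstituted end of an alkene that bears a carbonyl group. The substrate `CN1[C@H](c2cccc3c2cccc3)[C:6](C(O1)=O)=[CH2:4]` is a five-membered ring of one nitrogen, one oxygen and three carbons. Its double bond C4-C6 joins the methylene carbon C4 to the ring atom C6, and C6 is bonded to the carbonyl carbon. The dimethylaminomethyl radical `C[N:3](C)[CH2:5]` has its unpaired electron on C5, which is bonded to N3. In the product `c1cc2c(cccc2[C@@H]2[C:6]([CH2:4][CH2:5][N:3](C)C)C(ON2C)=O)cc1` the unpaired electron is drawn on C6. There C4-C5 is a new bond and C4-C6 becomes single.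

It reasoned that the lone pair on N3 would raise the singly occupied orbital at C5. It argued that the ester group on C6 would lower the empty orbital of the alkene, so charge transfer should stabilise the transition state. It reasoned that a new sigma bond would replace a pi bond, and that the product radical would be delocalised into the carbonyl. The forecaster concluded that such a strongly exothermic, polarity-matched addition should have a small intrinsic barrier. The forecaster assumed that the partners would lose some of their mutual stabilisation on reorienting, and that this would add to the barrier. It expected an early transition state with little pyramidalisation at C4. The forecaster concluded that the forming C4-C5 bond should remain long.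

Energies come next. OrbMol v2 (a neural network potential) gave the energies and coordinates. Energies are gas-phase electronic energy, counted from the partners' complex.

For the climb to the transition state, the calculation gives a barrier of 1.0 kcal/mol. The blind guess of 4.5 kcal/mol for the barrier lies 3.5 kcal/mol over the calculated value. The step as a whole has a reaction energy of -22.4 kcal/mol between the two end minima. The start is one located arrangement of the partners, in one conformer, which need not be the lowest.

Now the bonds. The alkene bond shows C4-C6 of length 1.32 Å at the path's start, a C4-C6 distance of 1.35 Å at the saddle point and a C4-C6 distance of 1.48 Å at the product end of the path. The bond between the radical carbon and its nitrogen shows N3-C5 measuring 1.37 Å in the path's first minimum, an N3-C5 distance of 1.36 Å at the saddle point and an N3-C5 distance of 1.44 Å at the end of the path. The optimised structures give the new bond a C4-C5 distance of 1.55 Å at the path's end and a C4-C5 distance of 2.49 Å at the saddle point. The forecast of 2.38 Å for C4-C5 is 0.11 Å shorter than the calculated value. The potential imitates ωB97M-V/def2-TZVPD.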